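`Clc1ccc(/[CH:3]=[CH:4]\[CH2:1][O:7][CH:6]=[CH2:2])cc1`

How far along its path does the saddle point of this step lie, and does it stand where the saddle points of its class stand?

The ring of reacting atoms at the saddle point has six members, C3, C4, C1, O7, C6 and C2, and its shape there is a boat; the same atoms carry their labels in the reaction as drawn: `Clc1ccc(/[CH:3]=[CH:4]\[CH2:1][O:7][CH:6]=[CH2:2])cc1>>Clc1ccc([C@H:3]([CH2:2][CH:6]=[O:7])[CH:4]=[CH2:1])cc1`. As drawn, from left to right, this step is a Claisen-type [3,3]-sigmatropic rearrangement of an allyl vinyl or allyl aryl ether, sulfide or amine.

The reactant, `[CH2:2]=[CH:6][O:7][CH2:1]/[CH:4]=[CH:3]\c1ccc(Cl)cc1`, is an allyl vinyl ether, and O7 links its two carbon chains. On one side of O7 stands the vinyl part: C6 is bonded to O7 and carries one hydrogen, and C2 is a terminal methylene group joined to C6 by a double bond. On the other side stands the allyl part: C1 is a methylene group on O7, C4 carries one hydrogen, and C4 and C3 are joined by a double bond, drawn cis, with C1 and the aryl group on the same side of it. The aryl group is a phenyl ring with a chlorine para to C3. It is the one substituent beyond hydrogen on the carbon atoms of the reacting set: C1, C2, C4 and C6 bear hydrogen and are otherwise bonded within that set, apart from the link of C3 to the aryl group.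

The product, `[CH2:1]=[CH:4][C@@H:3]([CH2:2][CH:6]=[O:7])c1ccc(Cl)cc1`, is an aldehyde. C3 carries four different groups there: hydrogen, the chlorophenyl group, a vinyl group made of C4 and C1, and the methylene group C2, which leads on to the aldehyde carbon C6. C3 is a stereocentre, drawn with one configuration.

Between these two structures, one bond forms and one breaks. C2-C3 forms, a new bond from the terminal methylene of the vinyl part to the aryl-bearing carbon of the allyl part. O7-C1 breaks, and the oxygen parts from the allyl chain. C6-O7 rises to a double bond, the carbonyl of the aldehyde. C1-C4 rises to a double bond, the vinyl group of the product. C2-C6 drops to a single bond, and C4-C3 drops to a single bond. The aryl group and its chlorine keep their bonds as drawn.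

A bond's progress is the share made of its change in Wiberg bond order from end to end of the path; the energies, electronic, in the gas phase, at B3LYP-D3(BJ)/def2-SVP, count from the minimum at the reactant end of the path. The step has a barrier of 33.2 kcal/mol and a reaction energy of -12.9 kcal/mol. At the saddle point C2-C3 measures 2.50 Å (bond order 0.26) and O7-C1 measures 2.04 Å (bond order 0.34). There the two forming and breaking bonds have come 46% of their way on the mean; in its class, 2,117 steps computed alike, the median is 44% and eight of ten lie between 37% and 54%: this step lies inside that span. These steps split at their median reaction energy, -16.3 kcal/mol: the more downhill half has its saddle points at a median of 41%, the other half at 46%: in this class the bonds have come less far at the saddle points of the more downhill steps; this step is of the less downhill half. Its class beside two others computed alike, in the order of their median reaction energies; each gives that median and the median of how far the bonds have come at the saddle points: 410 steps of the kind a 1,3-dipolar cycloaddition of a nitrile sulfide to an alkene: -33.6 kcal/mol, 27%; this step's own class, 2,117 steps: -16.3 kcal/mol, 44%; 74 steps of the kind a loss of dinitrogen from a 2,5-disubstituted tetrazole to a nitrile imine: +20.4 kcal/mol, 68%. In this step's class the bonds have come within 10 points of the class's median in eight of ten or more of the steps: so much to allow for on a next step of the class; less far the more downhill that next step is. At the more reliable ωB97M-V/def2-TZVP the median reaction energy for the 1,3-dipolar cycloaddition of a nitrile sulfide to an alkene would be about -44 kcal/mol in place of -33.6 kcal/mol.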